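In `C[NH:8][CH2:9][C@@H:4](C)[O:7]N>>C[NH:8][C@@H:4](C)[CH2:9][O:7]N`, the bonds to be made are C4-N8 and C9-O7, and the bonds to be broken are C4-O7 and C9-N8. In this step, as in every member of its class, a carbon-nitrogen bond forms, a carbon-oxygen bond forms, a carbon-nitrogen bond breaks and a carbon-oxygen bond breaks; the members are steps that start from one molecule, all from two public data sets and recomputed here. In the steps of one class the same bonds change and the same ones share an atom; the members have at most 10 non-hydrogen atoms.

What does the reactant hold at these atoms? It is an open chain with no formal charge. C9 is a methylene carbon bonded to C4 and to N8, a secondary amine nitrogen that bears one methyl group and one hydrogen. C4 is a stereocentre with one hydrogen, one methyl group and O7 on it. O7 links C4 to a terminal amino group, an unlabelled nitrogen with two hydrogens.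

What is new in the product? It is an isomer of the reactant. C4 now bears N8 with its methyl group and hydrogen, and C9 now bears O7 with its amino group.

Which atoms take part in the change? There are four: N8, C9, C4 and O7. At the saddle point these reacting atoms form a ring of four atoms.

Geometries from B3LYP-D3(BJ)/def2-SVP; on them electronic energies in the gas phase, barriers from the minimum at the reactant end of the path.

-0.1 kcal/mol: by so much this step's barrier moves from B3LYP-D3(BJ)/def2-SVP, 83.9 kcal/mol, to ωB97M-V/def2-TZVP, 83.8 kcal/mol. Among the 107 steps of its class computed alike the median move is +1.4 kcal/mol; between -1.9 kcal/mol and +6.9 kcal/mol lie eight of ten: this step lies inside that span. A median move of +1.4 kcal/mol is less than the scatter around it: the allowance counts for more than the median; the barrier at ωB97M-V/def2-TZVP of a next step computed alike is estimated by its barrier at B3LYP-D3(BJ)/def2-SVP with the class's median added, give or take 5.5 kcal/mol: it held in eight of ten or more of these steps. Left as it stands, this step's 83.9 kcal/mol at B3LYP-D3(BJ)/def2-SVP lies 0.1 kcal/mol from its barrier at ωB97M-V/def2-TZVP; the class's median added gives a sum of 85.3 kcal/mol, 1.5 kcal/mol away: within the allowance; here the barrier at B3LYP-D3(BJ)/def2-SVP taken as it is lies nearer than the sum. This step belongs to the 107 steps counted.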